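`O=[N+]([O-])/[CH:7]=[CH:2]/[CH:9]=[CH2:3].N#C[C:4]#[C:8]C#N>>N#C[C:4]1=[C:8](C#N)[C@H:7]([N+](=O)[O-])[CH:2]=[CH:9][CH2:3]1`

`C/[CH:7]=[CH:2]/[CH:9]=[CH2:3].N#C[C:4]#[C:8]C#N>>C[C@H:7]1[CH:2]=[CH:9][CH2:3][C:4](C#N)=[C:8]1C#N`

Read from left to right, both reactions drawn here are of one class: each is a Diels-Alder reaction with an alkyne as the dienophile.

The alkyne stays the same in both: a carbon-carbon triple bond, C4-C8, with a cyano group on each of its two carbons. The diene chain stays too: C3, C9, C2 and C7 in a row, with double bonds at C3-C9 and C2-C7, a single bond at C9-C2 between them, and C3 as a bare methylene end. The nitro member and the methyl member part at one place only, the group on C7: a nitro group in the nitro member, a methyl group in the methyl member. In both, two new bonds form: C3-C4 joins the methylene end to one alkyne carbon, and C7-C8 joins the substituted end to the other. No bond breaks. C3-C9 and C2-C7 each drop to a single bond, C9-C2 rises to a double bond, and C4-C8 goes from triple to double. The changed group sits right on an atom that gains a bond. Each product is a six-membered ring, running C3, C4, C8, C7, C2, C9, with a cyano group on each of C4 and C8. C3 is now a ring methylene, and C7 a ring carbon with one hydrogen and its group.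

All barriers here are electronic energies in the gas phase; a barrier means, for both members, the height above the separated molecules; two barriers that lie 1.0 kcal/mol or less apart count as too close to call; no structure is optimised anew for either level: the geometries are those of B3LYP-D3(BJ)/def2-SVP.

At M06-2X/def2-TZVP the calculation gives 20.6 kcal/mol for the nitro member and 14.0 kcal/mol for the methyl member; the methyl member's is the lower by 6.6 kcal/mol.

The nitro member comes to a barrier of 20.6 kcal/mol at ωB97M-V/def2-TZVP, the methyl member to one of 14.4 kcal/mol; between the two lies a gap of 6.2 kcal/mol, the methyl member being the lower.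

Between M06-2X/def2-TZVP and ωB97M-V/def2-TZVP the two barriers move by 0.0 kcal/mol (the nitro member) and +0.4 kcal/mol (the methyl member); with its sign, as the methyl member's barrier less the nitro member's, the gap reads -6.6 kcal/mol and then -6.2 kcal/mol: a move of 0.4 kcal/mol.

Among 67 counted pairs that 89 reactions of the class form, by size, the median move is 0.3 kcal/mol for a barrier and 0.2 kcal/mol for a gap, and eight gaps of ten move by 0.3 kcal/mol or less; of the 41 pairs whose gap is called at M06-2X/def2-TZVP, the order is kept at ωB97M-V/def2-TZVP by 39, turned round by none and too close to call for 2; the count holds this pair too.

If a further pair of this class is in question, carry the gap over from M06-2X/def2-TZVP to ωB97M-V/def2-TZVP unchanged and allow 0.3 kcal/mol, which covers eight cases of ten; the barriers themselves move somewhat further: 0.3 kcal/mol in the median against 0.2 kcal/mol, less than twice as far; what is counted is how the change of level carries through a pair, not the error of either level.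

With 0.4 kcal/mol, the move of this pair's gap lies beyond the 0.3 kcal/mol that eight of ten keep; the methyl member has the lower barrier at M06-2X/def2-TZVP and at ωB97M-V/def2-TZVP alike: the order holds.

How often such an estimate holds was counted on some computed cases of the class; for further cases it may hold less often.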